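Look at the two molecules as drawn, `[H]/N=[CH:4]\[N:8]=C` and `C=C(C)[CH2:7][OH:5]`. In the alcohol, C7 carries O5 and H7, and H5 sits on O5; beside C7 stands an alkene carbon with a methyl group and a methylene end. In the other partner, C4 carries a doubly bonded nitrogen with its hydrogen, and a single bond joins C4 to N8, which is doubly bonded to a methylene end.

What must happen to reach `C=C(C)[CH:7]=[O:5]` and two molecules of `C=N`? You can read it off. C7-H7 breaks and H7-C4 forms. O5-H5 breaks and H5-N8 forms. C4-N8 breaks, and C7-O5 rises to a double bond. All of this belongs to the same step, and at the saddle point the reacting atoms form a ring of six atoms.

The saddle point and the minima on both sides were optimised at B3LYP-D3(BJ)/def2-SVP; each of the remaining levels is a single point on those geometries. So ask yourself: how high is this saddle point at each level? What energy does the whole step carry? And what does the dispersion term contribute?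

One convention comes in here: barriers are counted from the separated molecules; unless something else is named they are given in electronic energy, in the gas phase, at B3LYP-D3(BJ)/def2-SVP. Start with the geometry's own level, where the calculation gives a barrier of 43.8 kcal/mol in electronic energy above the separated molecules at B3LYP-D3(BJ)/def2-SVP in the gas phase. The single point with the dispersion term removed comes to a barrier of 50.9 kcal/mol in electronic energy above the separated molecules at B3LYP/def2-SVP//B3LYP-D3(BJ)/def2-SVP in the gas phase. The remaining level, with its own functional and its own basis set, comes to a barrier of 56.5 kcal/mol in electronic energy above the separated molecules at ωB97M-V/def2-TZVP//B3LYP-D3(BJ)/def2-SVP in the gas phase.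

Now the whole step, from the two reactants to the three products. First comes a reaction energy of 16.1 kcal/mol in electronic energy between the separate, relaxed molecules of the two sides at B3LYP-D3(BJ)/def2-SVP in the gas phase. Removing the dispersion term yields a reaction energy of 13.4 kcal/mol in electronic energy between the separate, relaxed molecules of the two sides at B3LYP/def2-SVP//B3LYP-D3(BJ)/def2-SVP in the gas phase. The remaining level yields a reaction energy of 14.8 kcal/mol in electronic energy between the separate, relaxed molecules of the two sides at ωB97M-V/def2-TZVP//B3LYP-D3(BJ)/def2-SVP in the gas phase.

Back to the barrier, then, and the shifts against the geometry's own level. What does the dispersion term do? At B3LYP-D3(BJ)/def2-SVP, in electronic energy, the D3(BJ) dispersion term lowers the barrier, counted from the separated molecules, by 7.1 kcal/mol. And the remaining level? In electronic energy in the gas phase, the change from B3LYP-D3(BJ)/def2-SVP to ωB97M-V/def2-TZVP//B3LYP-D3(BJ)/def2-SVP raises the barrier, counted from the separated molecules, by 12.6 kcal/mol.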